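`CO[c:8]1o[cH:6][cH:7][cH:2]1.C[N:1]=[O:5]>>CO[C@@:8]12O[C@@H:6]([CH:7]=[CH:2]1)[N:1](C)[O:5]2`

`CC[c:8]1o[cH:6][cH:7][cH:2]1.C[N:1]=[O:5]>>CC[C@@:8]12O[C@@H:6]([CH:7]=[CH:2]1)[N:1](C)[O:5]2`

Taken from left to right as drawn, the one reaction is a hetero-Diels-Alder reaction of a diene with a heterodienophile and so is the other.

Both reactions share one partner on the left-hand side, nitrosomethane, in which N1 carries a double bond to O5. Both also share a furan ring: the ring oxygen stands between C8 and C6, C2 is bonded to C8, C7 is bonded to C6, and C2 and C7 are bonded to each other. In the methoxy member this furan carries a methoxy group on C8; in the ethyl member it carries an ethyl group there. The right-hand side of each reaction is a single bicyclic molecule: a six-membered ring of C8, O5, N1, C6, C7 and C2, bridged between C8 and C6 by the ring oxygen of the furan. Two bonds stand on the right-hand side that the left-hand side lacks: C6-N1 and C8-O5. No connection between two atoms is gone. N1-O5, C6-C7 and C2-C8 each drop to a single bond, and C7-C2 rises to a double bond. The one group that is changed, methoxy for ethyl, sits on C8 on both sides, directly on an atom whose bonds change.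

The reaction energies compared come from the single level B3LYP-D3(BJ)/def2-SVP, for the gas phase; a reaction energy is, for both members, the difference between the separate, relaxed molecules of the two sides, left-hand side subtracted from right-hand side; lower means further towards the negative; at 1.0 kcal/mol or less apart, two reaction energies are too close to call; structures are not part of the comparison: reactants and products are those of B3LYP-D3(BJ)/def2-SVP, and so are the harmonic frequencies; in the free energies the temperature is 298.15 K and each molecule is an ideal gas at 1 atm; two molecules end as one in both reactions: translation and rotation are given up for vibration, a loss of entropy that the free energy counts and the electronic energy does not.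

For the reaction energy in electronic energy the calculation returns -10.2 kcal/mol for the methoxy member and -6.0 kcal/mol for the ethyl member: the methoxy member is lower in reaction energy by 4.2 kcal/mol.

In free energy the methoxy member shows a reaction energy of 7.0 kcal/mol, the ethyl member one of 11.7 kcal/mol; the difference comes to 4.7 kcal/mol, and the lower value belongs to the methoxy member.

The difference, the ethyl member's reaction energy less the methoxy member's, is what a formal exchange would cost or give: the ethyl member's reaction forwards together with the methoxy member's backwards.

The methoxy member's reaction energy shifts by +17.2 kcal/mol between electronic energy and free energy; the ethyl member's shifts by +17.7 kcal/mol; the difference was +4.2 kcal/mol and becomes +4.7 kcal/mol: a change of 0.5 kcal/mol.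

For 479 pairs from 470 reactions of the class, the median sizes are 18.9 kcal/mol for the shift of a reaction energy and 0.3 kcal/mol for the change of a difference; in eight pairs out of ten the change stays at 0.7 kcal/mol or less; of 337 pairs with a lower member in electronic energy, that member is still the lower in free energy in 317, the other one in none, and the call is too close in 20; this pair is part of that count.

Looking ahead to the next pair of this class, the difference in electronic energy serves as the estimate in free energy, to within 0.7 kcal/mol eight times out of ten; of the 337 ranked pairs the ranking survives in 317; the 0.3 kcal/mol of a difference compares with 18.9 kcal/mol for a reaction energy on its own: at least double; whether the harmonic treatment is right in itself, these counts do not say.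

Held against that rule, this pair's difference changes by 0.5 kcal/mol, within the rule's 0.7 kcal/mol; and the methoxy member keeps the lower reaction energy from electronic energy to free energy.

How often such an estimate holds was counted on some computed cases of the class; for further cases it may hold less often.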